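`COC(=O)[C:8]1=[C:3](c2c(F)c(F)c(F)c(F)c2F)[C@H:6]2O[C@@H:4]1[CH:2]=[CH:1]2`

What becomes of the bonds C6-C3 and C4-C8, and of the bonds next to them, in the step `COC(=O)[C:8]1=[C:3](c2c(F)c(F)c(F)c(F)c2F)[C@H:6]2O[C@@H:4]1[CH:2]=[CH:1]2>>COC(=O)[C:8]#[C:3]c1c(F)c(F)c(F)c(F)c1F.o1[cH:6][cH:1][cH:2][cH:4]1`?

The step drawn here, read from left to right, is a retro-Diels-Alder loss of an alkyne from a 7-oxanorbornadiene to a furan.

C6-C3 and C4-C8 are the two bonds that have to break. The product side joins no pair of atoms that stood unbonded in the reactant: everything new there lies in the drawn order of bonds between atoms already joined. The reactant is a single bicyclic molecule, a six-membered carbon ring of C8, C3, C6, C1, C2 and C4, with one oxygen atom bridging C6 and C4. It has two carbon-carbon double bonds, C8-C3 and C1-C2. C8 carries a methyl ester group, and C3 carries a pentafluorophenyl group. C6 and C4, the two carbons that lose a ring bond, each carry one hydrogen and the bridging oxygen. Breaking C6-C3 and C4-C8 divides this one molecule into two. One product is an alkyne with the methyl ester group on C8 and the pentafluorophenyl group on C3; C8-C3, double in the reactant, is triple in this product. The other product is unsubstituted furan, whose five-membered ring consists of the former bridging oxygen and the carbons C6, C1, C2 and C4. In the furan, C6-C1 rises to a double bond, C2-C4 rises to a double bond, and C1-C2 drops to a single bond.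

Each reaction energy is the difference between the separate, relaxed molecules of the two sides: what the product side has, less what the reactant side has; the class is one in which one molecule becomes two; energies, geometries and harmonic frequencies alike come from B3LYP-D3(BJ)/def2-SVP, gas phase. For this step the calculation gives a reaction energy of 19.6 kcal/mol in electronic energy and of 16.5 kcal/mol with zero-point energy: its correction is -3.1 kcal/mol. The correction is a change in zero-point energy, the energy that every vibration keeps even at absolute zero: two molecules made from one have fewer vibrations together than the one had. Across all classes, over 8,144 computed steps in which one molecule becomes two (none larger than 24 non-hydrogen atoms), the correction has a median of -3.8 kcal/mol, and four in five lie between -5.0 kcal/mol and -2.4 kcal/mol; without a class to go by, the estimate is the electronic reaction energy less 3.8 kcal/mol, give or take 1.4 kcal/mol. In this one class 242 steps are counted: median correction -3.8 kcal/mol, four fifths of them between -4.4 kcal/mol and -3.0 kcal/mol; this step lies inside that range. To estimate the reaction energy with zero-point energy of a further step of this class, take 3.8 kcal/mol off its electronic reaction energy and allow 0.8 kcal/mol (how far that range reaches from its median); such a margin covers the correction alone and says nothing of how accurate either reaction energy is. The coarser rule, worked on this step, gives 15.8 kcal/mol where the calculation has 16.5 kcal/mol: 0.7 kcal/mol apart, inside the coarser rule's margin of 1.4 kcal/mol. Worked with the class's median, 19.6 kcal/mol less 3.8 kcal/mol comes to 15.8 kcal/mol, 0.7 kcal/mol from the computed 16.5 kcal/mol, inside the class's margin of 0.8 kcal/mol; of the two rules neither lands nearer.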